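The bonds in play stand in this drawing: `[Rh+2:4]<-1<-2<-3<-4(<-[n:7]5c(C([NH:2]N)=O)cc(-c6ccccc6)nc5-c5cccc[cH:3]5)([O:1]C(=[O:6])C)<-[cH]5[cH]1[cH]2[cH-]3[cH]54>>[Rh+2:4]1<-2<-3<-4<-5(<-[cH]6[cH]5[cH]2[cH]4[cH-]36)(<-[n:7]2c(C(=O)[NH:2]N)cc(-c3ccccc3)nc2-c2cccc[c:3]21)<-[O:1]=C([OH:6])C`. By the drawing, Rh4-C3 and H3-O6 form, and C3-H3 breaks. The change drawn is a metalation of an aromatic carbon by rhodium, with the proton passed to a bound carboxylate. Arrows mark atoms through which ligands lend electrons to the metal, and arrows from neighbouring carbons stand together for one side-on hold. At the start Rh4 bears cyclopentadienyl and acetate; N7 of the pyrimidine ring also sits on Rh4, and the aryl ring holding C3 hangs from the pyrimidine carbon between the two ring nitrogens. A neural network potential named OrbMol v2 produced the energies and structures. It is not drawn, but at the start C3 is in contact with Rh4. This is one step of the cycle, from a complex taken as formed. The start is the form with one arm of the carboxylate free, and the cost of reaching it from the chelate is left out. The complex bears one positive charge in all, and the counterion was left out.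

The forecaster saw the drawing, the type of step and a note on the start, and no number. The forecaster took the cationic rhodium centre to be quite electrophilic, the more so with a bare ring that donated less than a permethylated one. With C3 already touching Rh4, part of the cost of bringing the carbon-hydrogen bond to the metal seemed paid at the start, and O6 appeared ready as an internal base, giving a six-membered saddle point with little reorganisation. The forecaster pictured an early-to-middle, ambiphilic saddle point, with the bond from Rh4 to C3 only slightly longer than in the final form and H3 roughly shared between C3 and O6. Turning the aryl ring to close the five-membered ring added some strain, the bulk of the pyrimidine added a little more, and the hydrazide, which the forecaster mistook for distant though it sits on a ring carbon next to N7, seemed only to tune the donor strength of N7, yet the pre-organised start kept the barrier modest. For the overall change, the forecaster weighed the lost carbon-hydrogen and metal-carboxylate bonds against a new metal-aryl bond, a strong oxygen-hydrogen bond and a neutral acid held through its carbonyl oxygen, and judged that these terms nearly cancelled, with chelation tipping the balance slightly downhill.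

OrbMol v2 imitates ωB97M-V/def2-TZVPD, and a small network trained at this level on similar steps corrected the electronic energies. Zero-point energy is missing from the electronic energies, while a hydrogen moves in this step. Numbers mean gas-phase electronic energy, measured from the starting form. The path makes a climb of 8.9 kcal/mol to the saddle point. The path began from a single initial conformer. Counted from the start, the final form is 11.5 kcal/mol lower, and the end form faces an activation barrier of 20.4 kcal/mol for the way back. The guess of 12.0 kcal/mol for the barrier came out 3.1 kcal/mol too high. The guess of -3.0 kcal/mol for the end minus the start ended up 8.5 kcal/mol too high.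

Rh4-C3 is 2.20 Å in the transition structure, against 2.46 Å at the start and 2.02 Å at the end, and for Rh4-C3 in the transition structure the guess, 2.20 Å, equals what was computed. At the start C3-H3 is 1.08 Å, at the transition state 1.28 Å; the guess of 1.35 Å for C3-H3 in the transition structure came out 0.07 Å too long. At the transition state H3-O6 is 1.41 Å, at the end 0.98 Å, and the angle C3-H3-O6 measures 164° at the saddle. At the start Rh4-O1 is 2.05 Å, at the transition state 2.10 Å, at the end 2.16 Å. On the hydrazide nitrogen sits H2: at the start the contact H2···O1 is 1.8 Å, at the saddle point 1.9 Å, at the end 2.0 Å. At the transition state the angle N7-Rh4-C3 is 79°, at the end 79°, and the angle O1-Rh4-C3 is 100° in the transition state.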